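Student: In this rearrangement three bonds change, so how do I follow what the atoms do along the way?

Start with the drawing. The reactant is `C[C@H:4]1[C@H]2[CH2:7]O[C@H:1]21`. It holds two fused rings: a three-membered ring made only of carbon atoms, and a four-membered ring that contains the oxygen atom. C4 belongs to the small carbon ring and carries the methyl group and one hydrogen. C1 sits in both rings; it is bonded to C4, to the oxygen atom and to the unlabelled ring-fusion carbon. C7 is the methylene carbon of the oxygen ring, bonded to the oxygen atom and to that same fusion carbon, and H7 is one of its two hydrogens.

Now the product, `C[CH2:4]C1[CH-:7][O+]=[CH:1]1`. The four-membered ring is still there, but C4 has left the small ring and has become the methylene carbon of an ethyl group on the former fusion carbon. To get there, C4-C1 breaks, C7-H7 breaks, and C4-H7 forms. As drawn, C7 ends with a formal negative charge, the oxygen atom carries a formal positive charge, and the oxygen atom is double-bonded to C1.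

That leaves these questions. How high is the barrier? Where on the path does the transition state lie? And does H7 let go of C7 while it binds to C4, or are these separate events?

Two conventions come in here. For the energies, the level is B3LYP-D3(BJ)/def2-SVP in the gas phase and the energies are given in electronic energy, unless something else is named; a barrier is counted from the minimum at the reactant end of the path. For the bonding, bond orders are Wiberg bond orders in the IAO basis and charges are IAO charges.

Look at the reactant end, and there at the distance from H7 to C4 and at the ring bond between C4 and C1: 3% into the stretch of the path in which the bonds change, the electronic energy at B3LYP-D3(BJ)/def2-SVP in the gas phase stands at 34.1 kcal/mol above the minimum at the reactant end of the path; C4-H7 is 2.56 Å long (bond order 0.01), C7-H7 is 1.10 Å long (0.94), C4-C1 is 1.80 Å long (0.81).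

Next, ask about the top of the path. In the calculation the transition state comes at 82% of the stretch of the path in which the bonds change. The climb to it comes out as an 86.5 kcal/mol barrier in electronic energy above the minimum at the reactant end of the path at B3LYP-D3(BJ)/def2-SVP in the gas phase. A single-point energy on the same geometries yields a 90.9 kcal/mol barrier in electronic energy above the minimum at the reactant end of the path at ωB97M-V/def2-TZVP//B3LYP-D3(BJ)/def2-SVP in the gas phase.

Now turn to the product end and look at the same three distances, above all at which carbon holds H7 there: 98% into the stretch of the path in which the bonds change, the electronic energy at B3LYP-D3(BJ)/def2-SVP in the gas phase stands at 62.4 kcal/mol above the minimum at the reactant end of the path; C4-H7 is 1.12 Å long (bond order 0.88), C7-H7 is 1.93 Å long (0.05), C4-C1 is 2.28 Å long (0.07).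

What remains is your question about the hydrogen, which has one bond to give up and one to make. On that, along the path C7-H7 and C4-H7 change together.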